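`N#CC/C=[C:1]1\[CH2:6][C:7](=O)[O:2]1`

On C1 of the reactant sits an exocyclic carbon-carbon double bond, and the alkene carbon at its other end bears one hydrogen and a cyanomethyl group. C1 has two further neighbours, the ring oxygen O2 and the methylene carbon C6, and C7, which is bonded to both C6 and O2, bears a carbonyl oxygen. The reaction as drawn is `N#CC/C=[C:1]1\[CH2:6][C:7](=O)[O:2]1>>N#CCC=[C:1]=[O:2].O=[C:7]=[CH2:6]`. The step drawn here, read from left to right, is a [2+2] cycloreversion of a 4-alkylidene beta-lactone to two ketenes.

The reactant is a cyclic ester with a four-membered ring of C1, C6, C7 and O2. C7 is its carbonyl carbon, and O2 is the ester oxygen, with single bonds to C7 and to the alkene carbon C1. The four ring bonds are C6-C1, C6-C7, C7-O2 and O2-C1. Two of them break, C6-C1 and C7-O2, and these two stand opposite each other in the ring. The ring therefore parts into two fragments of two ring atoms each, one holding C1 and O2, the other C6 and C7. No bond forms between atoms that were apart in the reactant. C6-C7 rises to a double bond, and O2-C1 rises to a double bond. In the ketene `N#CCC=[C:1]=[O:2]`, C1 now bears double bonds to O2 and to the alkene carbon, and O2 is a terminal oxygen. In the ketene `[CH2:6]=[C:7]=O`, C7 bears double bonds to C6 and to the former carbonyl oxygen, and C6 is a methylene end with its two hydrogens. The cyano group stands outside the ring, separated from C1 by the alkene carbon and a methylene carbon, and it is drawn alike on both sides of the reaction.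

Both barriers count from the reactant at its lowest located minimum, at B3LYP-D3(BJ)/def2-SVP in the gas phase, with geometries and harmonic frequencies of that level; in this class one molecule passes through the saddle point. Added here is the change in zero-point energy, the energy that a molecule's vibrations keep even at absolute zero. The barrier goes from 48.2 kcal/mol in electronic energy to 44.9 kcal/mol with zero-point energy: by -3.3 kcal/mol. Over 55 counted reactions of the class: a median of -2.8 kcal/mol, -3.1 kcal/mol to -2.6 kcal/mol for four in five. Among these reactions a correction of -2.8 kcal/mol brought the electronic barrier to the one with zero-point energy, within a margin of 0.3 kcal/mol, in at least four cases in five. What the median correction gives here, 45.4 kcal/mol, misses the computed 44.9 kcal/mol by 0.5 kcal/mol: outside the margin.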